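`O=[S@@:1](c1ccccc1Cl)[O:9][CH2:4][CH:7]=[CH2:5]`

Question: which bonds change in this step, and what barrier does it carry in two kinds of calculation on one set of geometries? On the reacting sulfur S1 of `O=[S@@:1](c1ccccc1Cl)[O:9][CH2:4][CH:7]=[CH2:5]` sit an oxo oxygen, a benzene ring with a chlorine on the carbon next to the point of attachment, and O9, and S1 is drawn as a stereocentre. O9 carries the allyl chain, in which the methylene carbon C4 is joined through C7 to the terminal methylene carbon C5. The step as drawn is `O=[S@@:1](c1ccccc1Cl)[O:9][CH2:4][CH:7]=[CH2:5]>>O=[S:1](c1ccccc1Cl)([CH2:5][CH:7]=[CH2:4])=[O:9]`. The step drawn here, read from left to right, is a [2,3] rearrangement of an allyl sulfinate to an allyl sulfone. C4-O9 breaks, and C5-S1 forms. O9-S1 rises to a double bond, C7-C4 rises to a double bond, and C5-C7 drops to a single bond. In the product `O=[S:1](c1ccccc1Cl)([CH2:5][CH:7]=[CH2:4])=[O:9]`, S1 bears two oxo oxygens, the chlorinated ring and C5, and C4 is now the terminal alkene carbon. At the saddle point, S1, O9, C4, C7 and C5 form a ring of five atoms. Electronic energies in the gas phase, barriers from the reactant at its lowest located minimum; both levels on geometries from B3LYP-D3(BJ)/def2-SVP. -2.6 kcal/mol: by so much this step's barrier moves from B3LYP/def2-SVP, 37.0 kcal/mol, to B3LYP-D3(BJ)/def2-SVP, 34.4 kcal/mol. The moves of 98 steps computed alike in its class have the median -1.2 kcal/mol; the middle eight tenths reach from -2.2 kcal/mol to +0.3 kcal/mol: this step lies under the lower end of that span. The class's median move, -1.2 kcal/mol, is smaller than the allowance, so it is the allowance that counts; the B3LYP-D3(BJ)/def2-SVP barrier of a next step computed alike is estimated from its B3LYP/def2-SVP barrier by adding the class's median, and 1.5 kcal/mol is the allowance: no fewer than eight of ten counted steps lay within the allowance. This step's own barriers, 37.0 kcal/mol at B3LYP/def2-SVP and 34.4 kcal/mol at B3LYP-D3(BJ)/def2-SVP, differ by 2.6 kcal/mol; after the median is added the sum, 35.8 kcal/mol, stands 1.4 kcal/mol away, within the allowance; the allowance is the longer of the span's two sides from the median, so a step beyond the end nearer the median can still lie within the allowance. This step is itself among the 98 steps counted.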